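The forecaster thought at once of the vinylic carbon-hydrogen bond that has to be cut. I start there too, and I retell its reasoning before I let any number in.

The forecaster reasoned that cleaving this bond without polar activation should be the main cost. It also expected poor alignment, since one carbon and its hydrogen would have to reach two different atoms of the other molecule while a hydroxyl proton shifts as well. The forecaster argued that a hydride-like hydrogen moving to a carbonyl carbon in a transfer of many bonds should demand a great deal of energy. On the geometry, the forecaster pictured the hydrogen already stretched away from its carbon, and it thought that the new bond to nitrogen would still be long. The forecaster judged that bond making and bond breaking would both be partly developed, and it concluded that the saddle point should be central.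

Now I read the structures myself. The step is `C[N:8]1C[C:6]1([OH:3])[CH:7]=[O:9].C=[CH2:1]>>C=[CH:1][N:8](C)C[C:6](=[O:3])[CH2:7][OH:9]`. I need names for the two molecules: partner A is `C=[CH2:1]`, which bears C1 and H1, and partner B is `C[N:8]1C[C:6]1([OH:3])[CH:7]=[O:9]`, which bears O3, H3, C6, C7, N8 and O9. In partner B the nitrogen N8 and the carbon C6 belong to a three-membered ring. C6 carries the hydroxyl group, O3 with H3, and the aldehyde group, C7 with O9. I go through the changes one by one. N8-C1 forms. C1-H1 breaks. C7-H1 forms. N8-C6 breaks, and that opens the small ring. O3-H3 breaks. O9-H3 forms. C6-O3 rises to a double bond. C7-O9 drops to a single bond. That makes three bonds that form and three that break. At the saddle point the reacting atoms make a ring of eight.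

I begin with the nitrogen. In the optimised saddle point I find N8-C1 measuring 1.51 Å at the transition state, and the path ends with N8-C1 measuring 1.38 Å at the product end of the path. On this contact, the blind forecast of 1.95 Å for N8-C1 at the transition state is 0.44 Å longer than the calculated value.

Next, the hydrogen on the ethylene carbon. The path starts with C1-H1 measuring 1.10 Å at the reactant end of the path. At the top the structure has C1-H1 measuring 1.25 Å at the transition state. The forecast of 1.40 Å for C1-H1 is 0.15 Å longer than the calculated value and counts as a hit.

Where is H1 going? Its target is C7, and the geometry shows C7-H1 measuring 1.64 Å. The ring bond comes next, with N8-C6 measuring 1.59 Å. The proton H3 is my remaining question on lengths: I read O3-H3 measuring 0.99 Å and O9-H3 measuring 1.91 Å.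

Lengths alone do not tell me how far each bond has come. I need a measure: by bond order is meant the Wiberg bond order in the IAO basis, by charge the IAO charge, at B3LYP-D3(BJ)/def2-SVP. For the bond to nitrogen, N8-C1 has covered 73% of the way to its product bond order at the transition state. For the vinylic hydrogen, C1-H1 has covered 34% of the way to its product bond order, and at its target C7-H1 has covered 27% of the way to its product bond order. For the ring opening, N8-C6 has covered 22% of the way to its product bond order. For the proton, O3-H3 has covered 7% of the way to its product bond order and O9-H3 has covered 6% of the way to its product bond order. I also want the sequence. Along the path N8-C1 changes before C1-H1, and along the path C1-H1 and C7-H1 change together. Along the path the bonds change in one stage. Over all six bonds, on average the several forming and breaking bonds stand at 28% of their change in bond order at the transition state. As to where the saddle point sits, the blind forecast that the transition state would be central does not hold: the saddle point is early.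

Does charge move between the molecules? The analysis says that partner B has given up 0.16 e of charge at the transition state.

Now the energy. I fix the convention once: what follows is electronic energy at ωB97M-V/def2-TZVP on geometries from B3LYP-D3(BJ)/def2-SVP in the gas phase wherever nothing else is named, with each barrier counted from the separated molecules. I ask what bending each molecule costs. The 45.8 kcal/mol of electronic energy to distort partner A, the 20.1 kcal/mol of electronic energy to distort partner B and the electronic interaction energy of -17.7 kcal/mol between them add up to the barrier of 48.2 kcal/mol in electronic energy above the separated molecules at B3LYP-D3(BJ)/def2-SVP in the gas phase. Then the height itself. The calculation arrives at a 59.0 kcal/mol barrier in electronic energy above the separated molecules at M06-2X/def2-TZVP//B3LYP-D3(BJ)/def2-SVP in the gas phase. The other single-point treatment yields a 60.5 kcal/mol barrier in electronic energy above the separated molecules at ωB97M-V/def2-TZVP//B3LYP-D3(BJ)/def2-SVP in the gas phase. For the height, the blind forecast of 70.0 kcal/mol for the barrier in electronic energy above the separated molecules at ωB97M-V/def2-TZVP//B3LYP-D3(BJ)/def2-SVP in the gas phase lies 9.5 kcal/mol over the calculated value.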